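A: The forecaster's first impression came from one drawing: `CC(C)(C)[C:7]1=[CH:4][C@H:1]2O[C@@H:9]1[CH:2]=[CH:8]2>>CC(C)(C)[c:7]1[cH:4][cH:1]o[cH:9]1.[CH:8]#[CH:2]`.

B: Read it for me before we go on. What is bonded to what?

A: The step drawn here, read from left to right, is a retro-Diels-Alder loss of an alkyne from a 7-oxanorbornadiene to a furan. C1 and C9 are the bridgeheads, and the oxygen links them. C2 and C8 are joined by a double bond and form one bridge. C4 and C7 are joined by a double bond and form the other, and the tert-butyl group stands on C7, next to C9. C1-C8 and C9-C2 break. The atoms C1, C4, C7 and C9 stay with the oxygen in `CC(C)(C)c1ccoc1`, and C2 and C8 leave as `C#C`.

B: And that first impression?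

A: The forecaster thought that the two sigma bonds should lengthen together in a single pericyclic event. It pictured both of them stretched but still present at the saddle point.

B: Would the two bonds be alike?

A: The forecaster reasoned that the tert-butyl group on C7 would make C9-C2 slightly more willing to lengthen. It expected C9-C2 to end marginally longer than C1-C8 at the transition state, and it expected the gap between them to be small.

B: And the energy?

A: The forecaster argued that the oxygen bridge should weaken the framework, so alkyne loss should be easier than from the all-carbon analogue. It still expected a real cost for breaking two sigma bonds.

B: And the character of the transition state?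

A: The forecaster concluded that it would be central.

B: Take the structures first. What does the calculation do with C1-C8?

A: The optimised path opens with C1-C8 at 1.55 Å at the reactant end of the path, and next comes C1-C8 at 2.17 Å at the transition state. The forecast of 2.18 Å for C1-C8 came out 0.01 Å too long, which counts as a hit.

B: Now the other bond, C9-C2.

A: Here the path opens with C9-C2 at 1.55 Å at the reactant end of the path, and then comes C9-C2 at 2.16 Å at the transition state. The forecast of 2.22 Å for C9-C2 came out 0.06 Å too long, which counts as a hit.

B: What stands at the top of that climb?

A: For the energies, the level is PBE0-D3(BJ)/def2-TZVP//B3LYP-D3(BJ)/def2-SVP in the gas phase and the energies are given in electronic energy, unless something else is named; a barrier is counted from the reactant at its lowest located minimum. Between the two sides of the equation the calculation sets a reaction energy of 20.9 kcal/mol in electronic energy between the separate, relaxed molecules of the two sides at PBE0-D3(BJ)/def2-TZVP//B3LYP-D3(BJ)/def2-SVP in the gas phase. For the passage over the saddle point it gives a barrier of 42.1 kcal/mol in electronic energy above the reactant at its lowest located minimum at PBE0-D3(BJ)/def2-TZVP//B3LYP-D3(BJ)/def2-SVP in the gas phase. The blind forecast of 32.0 kcal/mol for the barrier in electronic energy above the reactant at its lowest located minimum at PBE0-D3(BJ)/def2-TZVP//B3LYP-D3(BJ)/def2-SVP in the gas phase came out 10.1 kcal/mol too low.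

B: Does the motion at the saddle point favour either bond?

A: The saddle point has a single imaginary frequency of 560i cm-1. Of the stretching of the two breaking bonds in the imaginary mode, C1-C8 makes up 49%, and of the stretching of the two breaking bonds in the imaginary mode, C9-C2 makes up 51%.

B: What happens to the charges on the four carbons at the breaking bonds?

A: Charges are IAO charges and bond orders are Wiberg bond orders in the IAO basis, at B3LYP-D3(BJ)/def2-SVP. The path shows C2 with a charge of -0.16 e at the reactant end of the path, then C2 with a charge of -0.22 e at the transition state. For the partner in that bridge it has C8 with a charge of -0.16 e at the reactant end of the path, then C8 with a charge of -0.22 e at the transition state. At the bridgeheads there is C1 with a charge of 0.08 e at the reactant end of the path, then C1 with a charge of 0.05 e at the transition state, and on the opposite side C9 with a charge of 0.07 e at the reactant end of the path, then C9 with a charge of 0.04 e at the transition state.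

B: How far have the bonds come?

A: The saddle point shows C1-C8 with a bond order of 0.39 and C9-C2 with a bond order of 0.39. Around the furan ring it has C1-C4 with a bond order of 1.31, C7-C9 with a bond order of 1.28 and C4-C7 with a bond order of 1.52. The leaving fragment holds C2-C8 with a bond order of 2.49.

B: And as fractions of the whole change?

A: C1-C8 stands at 60% of its change in bond order, and C9-C2 stands at 59% of its change in bond order. On average the two breaking bonds stand at 60% of their change in bond order.

B: So where does the saddle point sit on the path?

A: The blind forecast that the transition state would be central holds: the saddle point is central.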